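What could the forecaster see, and what not? It had the two drawn molecules, the product, the bonds that change and the question asked; it had no calculated number. The whole step is `[H]/[N:5]=[N:4]/[N:6]1C[C:7]1(C)C.[H][H]>>C[CH:7](C)C/[N:6]=[N:4]/[NH2:5]`. To fix the names, partner A is `[H][H]`, which bears Ha and Hb, and partner B is `[H]/[N:5]=[N:4]/[N:6]1C[C:7]1(C)C`, which bears N4, N5, N6 and C7. As drawn, partner B holds a ring of three atoms in which N6 and C7 are bonded, and C7 bears two methyl groups. C7-Hb forms, N5-Ha forms, Hb-Ha breaks and C7-N6 breaks, so the small ring opens. N5-N4 drops to a single bond, and N4-N6 rises to a double bond.

How did the reasoning go from there? The forecaster reasoned that the bond of dihydrogen is strong and unpolarised, and that nothing on the substrate would prepare it for cleavage. The cost of activating dihydrogen was expected to outweigh the help of the two methyl groups on C7. The forecaster thought that the energy released would pull the saddle point toward the reactants, but it reasoned that the stretching needed in dihydrogen before either new bond is well formed would pull it back. A central transition state was therefore expected. The forecaster pictured Ha moving like a proton to the more nucleophilic nitrogen end, so the new bond at N5 should be the shorter of the two. The forecaster judged C7 to be a tertiary centre taking a hydride-like hydrogen with its ring bond still partly intact, so the new bond at C7 should be the longer.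

What must be known first? The geometry of the saddle point, where the reacting atoms form a ring of six atoms. The optimised structure has C7-Hb measuring 1.74 Å at the transition state. On this carbon end, the forecast of 1.55 Å for C7-Hb is 0.19 Å shorter than the calculated value. Then the nitrogen end, which shows N5-Ha measuring 1.47 Å. The forecast of 1.30 Å for N5-Ha is 0.17 Å shorter than the calculated value. The two breaking bonds are found with Hb-Ha measuring 0.93 Å and C7-N6 measuring 2.02 Å.

How far has each bond come? A convention is needed for that: charges are IAO charges and bond orders are Wiberg bond orders in the IAO basis, at B3LYP-D3(BJ)/def2-SVP. For the forming pair, C7-Hb stands at 32% of its change in bond order at the transition state, and N5-Ha stands at 40% of its change in bond order. For the breaking pair, Hb-Ha stands at 43% of its change in bond order, and C7-N6 stands at 64% of its change in bond order. Over all of them, the four forming and breaking bonds have made 45% of their change in bond order on average. Where does that place the saddle point on the path? The blind forecast that the transition state would be central holds: the saddle point is central.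

How high is the climb? Here another convention comes in: the level is ωB97M-V/def2-TZVP//B3LYP-D3(BJ)/def2-SVP in the gas phase and the energies are given in electronic energy, unless something else is named; a barrier is counted from the separated molecules. At the level of the geometry, the 8.0 kcal/mol of electronic energy to distort partner A, the 43.0 kcal/mol of electronic energy to distort partner B and the electronic interaction energy of -3.3 kcal/mol between them add up to the barrier of 47.7 kcal/mol in electronic energy above the separated molecules at B3LYP-D3(BJ)/def2-SVP in the gas phase. The calculation then arrives at a 54.2 kcal/mol barrier in electronic energy above the separated molecules at ωB97M-V/def2-TZVP//B3LYP-D3(BJ)/def2-SVP in the gas phase. As to the height, the blind forecast of 43.0 kcal/mol for the barrier in electronic energy above the separated molecules at ωB97M-V/def2-TZVP//B3LYP-D3(BJ)/def2-SVP in the gas phase lies 11.2 kcal/mol under the calculated value.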